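On the left of `Cc1cccc([C:9]#[N+:2][S-:5])c1.Br[C:3]#[CH:8]>>Cc1cccc(-[c:9]2[n:2][s:5][c:3](Br)[cH:8]2)c1`, C9 carries a methyl-substituted benzene ring and is triply bonded to N2, and N2 carries S5 as the terminal atom. In the other partner, C3 carries the bromine and C8 carries the hydrogen, with a triple bond between them. The bonds that must form are C9-C8, between the aryl-bearing carbon and the hydrogen-bearing carbon, and S5-C3, between sulfur and the bromine-bearing carbon. The product holds a five-membered ring in which nitrogen and sulfur are neighbours.

As drawn, from left to right, this step is a 1,3-dipolar cycloaddition of a nitrile sulfide to an alkyne.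

The forecaster judged the dipole weakly bound and high in energy, and it expected the addition to an alkyne to be facile. Some barrier should remain, since the alkyne would have to bend and the dipole would have to distort from linearity. The forecaster reasoned that pi bonds of the alkyne and the dipole would give way to two new sigma bonds and an aromatic ring. The starting dipole was thought to be intrinsically unstable, and the reaction energy should therefore be very negative.

What follows is electronic energy at ωB97M-V/def2-TZVP on geometries from B3LYP-D3(BJ)/def2-SVP in the gas phase wherever nothing else is named, with each barrier counted from the separated molecules. The climb to the saddle point comes to a barrier of 12.0 kcal/mol in electronic energy above the separated molecules at ωB97M-V/def2-TZVP//B3LYP-D3(BJ)/def2-SVP in the gas phase. The blind forecast of 13.0 kcal/mol for the barrier in electronic energy above the separated molecules at ωB97M-V/def2-TZVP//B3LYP-D3(BJ)/def2-SVP in the gas phase lies 1.0 kcal/mol over the calculated value and counts as a hit.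

The same saddle point carries other numbers when the kind of energy changes. The first step along this series brings a barrier of 12.2 kcal/mol in electronic energy with zero-point energy above the separated molecules at ωB97M-V/def2-TZVP//B3LYP-D3(BJ)/def2-SVP in the gas phase. The next entry is a barrier of 12.0 kcal/mol in enthalpy above the separated molecules at ωB97M-V/def2-TZVP//B3LYP-D3(BJ)/def2-SVP in the gas phase. The free energy of activation is the free-energy difference between the transition state and the separated reactants in their standard state, the quantity that governs the rate of a step. For this step the calculation arrives at a barrier of 22.4 kcal/mol in free energy (harmonic, 1 atm) above the separated molecules at ωB97M-V/def2-TZVP//B3LYP-D3(BJ)/def2-SVP in the gas phase. On the geometry's own level, going from electronic energy to free energy (harmonic, 1 atm) at B3LYP-D3(BJ)/def2-SVP in the gas phase raises the barrier, counted from the separated molecules, by 10.4 kcal/mol. The treatment of the low modes turns the figure into a barrier of 23.5 kcal/mol in free energy (low modes after Grimme, 1 atm) above the separated molecules at ωB97M-V/def2-TZVP//B3LYP-D3(BJ)/def2-SVP in the gas phase. A change of standard state yields a barrier of 20.5 kcal/mol in free energy (harmonic, 1 M) above the separated molecules at ωB97M-V/def2-TZVP//B3LYP-D3(BJ)/def2-SVP in the gas phase. Both changes at once yield a barrier of 21.6 kcal/mol in free energy (low modes after Grimme, 1 M) above the separated molecules at ωB97M-V/def2-TZVP//B3LYP-D3(BJ)/def2-SVP in the gas phase.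

The geometries can also stay fixed while the method changes. Turning to the level of theory, with the saddle point and the minima on both sides kept as optimised at B3LYP-D3(BJ)/def2-SVP, the barrier in electronic energy above the separated molecules in the gas phase comes to 8.1 kcal/mol at B3LYP-D3(BJ)/def2-SVP, 8.1 kcal/mol at B3LYP-D3(BJ)/6-31G(d), 12.4 kcal/mol at M06-2X/6-31G(d), 7.8 kcal/mol at PBE0-D3(BJ)/def2-SVP and 12.0 kcal/mol at ωB97M-V/def2-TZVP. For the change of basis set within one functional, set against B3LYP-D3(BJ)/def2-SVP, B3LYP-D3(BJ)/6-31G(d)//B3LYP-D3(BJ)/def2-SVP moves the barrier, counted from the separated molecules, by 0.0 kcal/mol, which counts as about the same, both in electronic energy in the gas phase. A change of functional is the other comparison: set against B3LYP-D3(BJ)/def2-SVP, M06-2X/6-31G(d)//B3LYP-D3(BJ)/def2-SVP raises the barrier, counted from the separated molecules, by 4.3 kcal/mol, both in electronic energy in the gas phase. The remaining functional completes the set: set against B3LYP-D3(BJ)/def2-SVP, PBE0-D3(BJ)/def2-SVP//B3LYP-D3(BJ)/def2-SVP moves the barrier, counted from the separated molecules, by 0.3 kcal/mol, which counts as about the same, both in electronic energy in the gas phase.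

The step leads on to the product. The path has a reaction energy in electronic energy between the minima at the two ends of the path at ωB97M-V/def2-TZVP//B3LYP-D3(BJ)/def2-SVP in the gas phase that comes to -84.6 kcal/mol. The same minima show a reaction energy in electronic energy between the minima at the two ends of the path at B3LYP-D3(BJ)/def2-SVP in the gas phase that comes to -76.6 kcal/mol. The calculation also holds a reaction energy in electronic energy between the separate, relaxed molecules of the two sides at ωB97M-V/def2-TZVP//B3LYP-D3(BJ)/def2-SVP in the gas phase that comes to -90.0 kcal/mol. The blind forecast of -72.0 kcal/mol for the reaction energy in electronic energy between the separate, relaxed molecules of the two sides at ωB97M-V/def2-TZVP//B3LYP-D3(BJ)/def2-SVP in the gas phase lies 18.0 kcal/mol over the calculated value.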